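Can you take me through these two reactions, starting from what is drawn?

Gladly, and we will go one structure at a time. Look at `C1[N:6]=[N:7]1` and `C[OH:3]`, the starting structures of the first reaction. Beside them put `C[C:1]1=[C:9]=[CH:8]1` and `C[CH:2]1N[CH2:5]1`, the starting structures of the second reaction. A good habit is to trace each labelled atom from the left side of a reaction to the right.

Begin with the ring on the left of the first reaction. It has three atoms: a methylene carbon and the nitrogens N6 and N7, and a double bond joins N6 to N7. Its partner is methanol, with a methyl group on O3 and with H3 on O3. The product of the first reaction is `C[O:3][N:7]1C[NH:6]1`. The three-membered ring is still there, with the methylene carbon, N6 and N7 all in it. N7 now carries O3 with its methyl group, and N6 now carries the former H3. To get there, O3-H3 breaks, N6-H3 forms and N7-O3 forms, and N6-N7 drops to a single bond. The ring carbon takes no part, and none of its bonds stands among those that change. The calculated transition state of the step has the reacting atoms in a ring of four atoms: O3, H3, N6 and N7. So the hydrogen and the oxygen of the alcohol end up on neighbouring nitrogens. What is there at the end that was not there at the start? A new bond from each nitrogen, one to hydrogen and one to oxygen, and a ring with no double bond left in it.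

Turn now to the second reaction. Its ring on the left has three atoms too, and all of them are carbon. C1 carries a methyl group and C8 carries a hydrogen. The remaining ring atom, C9, is joined to C1 and to C8 by double bonds, and a single bond joins C1 to C8. The partner is also a three-membered ring, made of C2, C5 and a nitrogen that bears a hydrogen. C2 carries a methyl group, and C5 is a methylene carbon.

The product of the second reaction is `C[C:1]1=[CH:8][C:9]12[CH2:5]N[CH:2]2C`. Read it from C9, which now belongs to two rings. One is the original carbon ring with C1, C8 and C9. The other has four atoms: C9, C5, the nitrogen and C2. To reach it, C2-C5 breaks, C2-C9 forms and C5-C9 forms. C1-C9 and C8-C9 each drop to a single bond, and C1-C8 rises to a double bond. C9 ends with four single bonds, to C1, C8, C2 and C5. The nitrogen stays bonded to C2 and to C5, and the ring that holds it has widened by one atom: C9 now stands between C2 and C5. Both methyl groups stay on their carbons, and the nitrogen keeps its hydrogen. New at the end are a four-membered ring with a nitrogen in it and a carbon shared by two rings.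

Now lay the drawings next to each other. Each reaction has a three-membered ring on the left that is still present in the product, and each makes two new bonds and breaks one. Looking at the bonds that change, one or more of the bonds that form or break in the first reaction end at a hydrogen atom, in the second reaction none does; both start from two molecules and end as one; the two are paired because their electronic barriers lie within 5.0 kcal/mol, their heavy atoms within three, they share no molecule and are not of one class.

The drawings part in much else. One starting ring holds two nitrogens and a carbon, the other holds three carbons. One partner is an open-chain alcohol, and the other is itself a ring, in which a carbon-carbon bond is broken. In the first reaction the new groups land on the ring's nitrogens; in the second reaction the carbon ring gains a whole new ring at one carbon. Keep in view where the hydrogen sits in each drawing: on a nitrogen at the end of the first reaction, and in the second reaction on the atoms that bore it at the start.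

All barriers here stand at ωB97M-V/def2-TZVP on geometries from B3LYP-D3(BJ)/def2-SVP in the gas phase; each barrier is counted from the separated molecules. Zero-point and thermal terms come from a frequency calculation at B3LYP-D3(BJ)/def2-SVP, at 298.15 K.

The barrier of the first reaction, kind by kind, in kcal/mol: 62.9 (electronic energy), 61.7 (with zero-point energy), 60.9 (enthalpy), 71.8 (free energy, harmonic, 1 atm), 70.3 (free energy, low modes after Grimme, 1 M).

The second reaction's barrier in kcal/mol: electronic energy 58.8; with zero-point energy 58.7; enthalpy 58.2; free energy (harmonic, 1 atm) 71.0; free energy (low modes after Grimme, 1 M) 69.1.

Moving the standard state from 1 atm to 1 M lowers both free-energy barriers by 1.9 kcal/mol at 298.15 K (RT ln 24.46): in each reaction two molecules become one saddle point. Apart from the standard state, the last step moves the first reaction's barrier by about +0.4 and the second's by about -0.1 kcal/mol: the low modes' treatment after Grimme.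

The first reaction's barrier is the higher in both: by 4.1 kcal/mol in electronic energy and by 1.2 kcal/mol in free energy (low modes after Grimme, 1 M), a gap narrower by 2.9 kcal/mol. Step by step, the first reaction's barrier less the second's changes by -1.1 with zero-point energy, by -0.3 on the way to enthalpy, by -1.9 on the way to free energy and by +0.4 kcal/mol in the last step; a plus raises the first reaction's barrier against the second's. Of the four steps the step to free energy moves the gap most; in 42 of every 100 pairs of this kind (a hydrogen at the changing bonds in one reaction alone; both from two molecules to one) chosen as this one is, computed alike, in which one step leads at all, the same step leads. From enthalpy to free energy (harmonic, 1 atm) the second reaction's barrier shifts by +12.8 and the first reaction's by +10.9 kcal/mol; 1.9 kcal/mol lies between the two steps, and the higher one is the second reaction's. The first reaction: translation +10.3, rotation +3.8, vibrations -3.2 kcal/mol: together the step of +10.9 kcal/mol from enthalpy to free energy (harmonic, 1 atm). The second reaction's step from enthalpy to free energy (harmonic, 1 atm), +12.8 kcal/mol, by its parts: +10.7 from translation, +5.5 from rotation, -3.4 kcal/mol from vibrations. From the motion of whole molecules (translation and rotation) come 2.1 kcal/mol between the two steps, and 0.2 kcal/mol of that is taken back by the vibrations; in 82 of 100 pairs of this kind in which this step leads the larger of the two differences comes from the motion of whole molecules. As in 67 of 100 pairs of this kind, the reaction with a hydrogen among the atoms whose bonds form or break has the lower zero-point step; this share is counted over all pairs of the kind, and asks only which zero-point step is the lower.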